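In `[H]/N=[C:3](/C)[C:6](=C)/[N:5]=[N:7]/N>>[H]/N=[C:3](/C)[N:7](N)[N:5]=[C:6]=C` the bond to make is C3-N7 and the bond to break is C6-C3. Its class: steps of two public data sets, computed anew, in which bonds between the same elements form, break and change their order in the same pattern. One molecule goes in and one comes out, with the same atoms on both sides, and neither structure carries a formal charge.

The reactant is an open chain. C3 is an imine carbon: it bears a methyl group, a double bond to an imine nitrogen that holds one hydrogen, and a single bond to C6. C6 bears a methylene end through a double bond and has a single bond to N5. N5 is joined by a double bond to N7, and N7 bears an amino group, which ends the chain as a triazene unit attached to C6.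

The reacting atoms are C3, C6, N5 and N7, linked in that order in the reactant. At the saddle point these four atoms form a ring of four atoms. C3 shifts from C6 to N7, which lies two bonds from C6 along the chain. Within the chain, C6-N5 rises to a double bond and N5-N7 drops to a single bond. The methyl group, the methylene end and the amino group stay as drawn, and no hydrogen changes its place.

The product holds the new C3-N7 bond: N7 now bears C3, N5 and the amino group through single bonds, and C6 is the central carbon of a ketenimine unit, with double bonds to N5 and to the methylene end. C3 keeps its methyl group and its double bond to the imine nitrogen.

The geometries come from B3LYP-D3(BJ)/def2-SVP; the barriers, electronic energies in the gas phase, count from the minimum at the reactant end of the path. At M06-2X/def2-TZVP this step's barrier is 81.6 kcal/mol, at ωB97M-V/def2-TZVP 81.9 kcal/mol: a move by +0.3 kcal/mol. The class's own record, 30 steps computed alike: a median move of -0.2 kcal/mol, eight of ten from -0.7 kcal/mol to +0.5 kcal/mol: this step lies inside that span. Between M06-2X/def2-TZVP and ωB97M-V/def2-TZVP the class's median move is small, -0.2 kcal/mol: on a next step of this class computed alike it is the allowance that counts: 0.7 kcal/mol around the barrier at M06-2X/def2-TZVP with the median added, as in eight of ten or more of these steps. For this step the sum is 81.4 kcal/mol and the barrier at ωB97M-V/def2-TZVP 81.9 kcal/mol: 0.5 kcal/mol apart, within the allowance; taken as it is, the barrier at M06-2X/def2-TZVP misses that at ωB97M-V/def2-TZVP by 0.3 kcal/mol; this step is one of the 30 steps counted.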